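The forecaster could see the drawn structures, the bonds that change, the level of theory and the medium, and it could see none of the calculated numbers. The step as drawn is `CC[C:5]#[N+:4][CH2-:6].C[C:2]#[C:9]c1ccccc1Cl>>CC[C:5]1=[N:4][CH2:6][C:9](c2ccccc2Cl)=[C:2]1C`. The step drawn here, read from left to right, is a 1,3-dipolar cycloaddition of a nitrile ylide to an alkyne. Partner A is `[CH2-:6][N+:4]#[C:5]CC`, which bears N4, C5 and C6, and partner B is `C[C:2]#[C:9]c1ccccc1Cl`, which bears C2 and C9.

Start with the drawing. In partner A, C5 carries the ethyl group and is joined to N4 by a triple bond as drawn. N4 bears the formal positive charge and is joined to C6, the methylene end, which bears the formal negative charge. In partner B, C2 carries the methyl group and C9 carries the ortho-chlorophenyl ring, with a triple bond between those two carbons. Two bonds form, C5-C2 and C6-C9. Going round the new ring from C5, the atoms run N4, C6, C9, C2 and back to C5. The product is a five-membered ring with one nitrogen and two double bonds. One of these joins C5 to N4, and the other joins C2 to C9.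

The forecaster reasoned that partner A was a very reactive dipole with a small orbital gap to the alkyne. It judged that an alkyne should be a poorer partner than an alkene, since its linear frame would have to bend. It judged that the aryl group on C9 would hinder the approach there and that the methyl on C2 would hinder it only mildly. The forecaster concluded that the balance between reactive dipole and hindered alkyne should fix the barrier above the complex of the two partners.

The forecaster pictured two unequal forming bonds at the transition state. It reasoned that C6 was the nucleophilic end of the dipole and that C6 should attack C9, where it mistakenly thought the aryl ring could spread the developing charge; such an attack would put that charge on C2, out of the ring's reach. The forecaster expected C6-C9 to be the shorter distance, and that C5-C2 would lag and stay longer. The forecaster expected an early transition state because the dipole was so reactive and the step so strongly exothermic. Long forming bonds and only slight bending would mark it.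

Now to the calculated path. The calculation locates a saddle point between the two ends, with a single imaginary frequency of 286i cm-1. The path has a single stage. Of the stretching of the two forming bonds in the imaginary mode, C5-C2 makes up 45%.

Next, the energy of reaching that point: unless something else is named, barriers are counted from the complex of the two partners and given in electronic energy, in the gas phase, at ωB97M-V/def2-TZVP//B3LYP-D3(BJ)/def2-SVP. Bending the two partners into their saddle-point shapes has a price, namely an electronic distortion energy of partner A of 8.7 kcal/mol at B3LYP-D3(BJ)/def2-SVP in the gas phase. The other partner's bill is an electronic distortion energy of partner B of 7.8 kcal/mol at B3LYP-D3(BJ)/def2-SVP in the gas phase. Against these bills stands an electronic interaction energy of -12.4 kcal/mol between the two distorted partners at the transition state at B3LYP-D3(BJ)/def2-SVP in the gas phase. The 8.7 kcal/mol of electronic energy to distort partner A, the 7.8 kcal/mol of electronic energy to distort partner B and the electronic interaction energy of -12.4 kcal/mol between them add up to the barrier of 4.1 kcal/mol in electronic energy above the separated molecules at B3LYP-D3(BJ)/def2-SVP in the gas phase. For the climb from the complex, the calculation has a barrier that comes to 11.8 kcal/mol above the complex of the two partners, in electronic energy at ωB97M-V/def2-TZVP//B3LYP-D3(BJ)/def2-SVP in the gas phase. The blind forecast of 10.0 kcal/mol for the barrier in electronic energy above the complex of the two partners at ωB97M-V/def2-TZVP//B3LYP-D3(BJ)/def2-SVP in the gas phase proved 1.8 kcal/mol too low, which counts as a hit. The whole step comes with a reaction energy that comes to -90.8 kcal/mol between the minima at the two ends of the path, in electronic energy at ωB97M-V/def2-TZVP//B3LYP-D3(BJ)/def2-SVP in the gas phase.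

How long are the new bonds at the top of the climb? The new bond at C2 reaches C5-C2 at 1.49 Å at the product end of the path, and the optimised saddle point has C5-C2 at 2.33 Å at the transition state. The forecast of 2.45 Å for C5-C2 proved 0.12 Å too long, which counts as a hit. The new bond at C9 reaches C6-C9 at 1.51 Å at the product end of the path, and the same saddle point has C6-C9 at 2.64 Å at the transition state. The forecast of 2.20 Å for C6-C9 proved 0.44 Å too short.

Lengths are one measure, and the bonding itself is another. For that, the charges are IAO charges and the bond orders are of Wiberg's kind, in the IAO basis, at B3LYP-D3(BJ)/def2-SVP. The two new links show a bond order of 0.24 for C5-C2 at the transition state and a bond order of 0.15 for C6-C9. Inside the partners, the same structure shows a bond order of 2.50 for C2-C9 and a bond order of 1.50 for C6-N4. C5-C2 stands at 22% of its change in bond order, and C6-C9 stands at 15% of its change in bond order. The two forming bonds have made 19% of their change in bond order on average. The blind forecast that the transition state would be early holds: the saddle point is early.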